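The bonds to be made and broken are read from the reaction as drawn, `[O:3]=[CH2:6].C[C:7]1([NH2:4])CC[CH2:5]1>>[H]/[N:4]=[C:7](/C)CC[CH2:5][CH2:6][OH:3]`. A carbon-carbon bond forms, a hydrogen-oxygen bond forms, a carbon-carbon bond breaks, a hydrogen-nitrogen bond breaks, a carbon-nitrogen single bond becomes a double bond and a carbon-oxygen double bond becomes a single bond: this pattern the step shares with the other members of its class, steps that start from two molecules, all from a public data set, all recomputed alike. Of a structure only the changing bonds, and which of them have an atom in common, decide on membership; 10 non-hydrogen atoms is the largest member's size. Formaldehyde contributes the double bond C6-O3, and C6 carries two hydrogens. The amine partner is a four-membered carbon ring made of C7, C5 and two further methylene carbons. C7 bears a methyl group and the amino nitrogen N4, which holds H4 and one other hydrogen. C5 is a ring methylene bonded directly to C7. Across the two molecules, the new bond C6-C5 joins the formaldehyde carbon to that methylene, and the new bond O3-H4 gives the formaldehyde oxygen the hydrogen taken from nitrogen. Ring bond C5-C7 breaks, N4-H4 breaks, C7-N4 rises to a double bond, and C6-O3 drops to a single bond. At the saddle point, O3, C6, C5, C7, N4 and H4 form a ring of six atoms. The product is an open chain: C7 now bears the methyl group, a double bond to N4, which keeps one hydrogen, and a chain of four methylene carbons that includes C5 and C6 and ends in the hydroxy group on O3. Electronic energies in the gas phase, barriers from the separated molecules; both levels on geometries from B3LYP-D3(BJ)/def2-SVP. From B3LYP-D3(BJ)/def2-SVP to ωB97M-V/def2-TZVP this step's barrier goes from 30.9 kcal/mol to 41.6 kcal/mol: by +10.7 kcal/mol. The 98 steps of its class computed alike show +10.1 kcal/mol in the median for that change, eight of ten between +8.2 kcal/mol and +12.1 kcal/mol: this step lies inside that span. For a next step computed alike expect the barrier at ωB97M-V/def2-TZVP within 2.0 kcal/mol of its barrier at B3LYP-D3(BJ)/def2-SVP plus the class's median: the sum lay that near in eight of ten or more of the steps counted. Two distances for this step: 10.7 kcal/mol between its barriers at B3LYP-D3(BJ)/def2-SVP and at ωB97M-V/def2-TZVP as they stand, 0.6 kcal/mol once the median is added (41.0 kcal/mol): the latter is within the allowance. This step belongs to the 98 steps counted.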